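The question is what happens in the step `C[CH:6]=[N+:9]=[N-:2].COC(OC)/[CH:4]=[CH:5]/C>>COC(OC)[C@@H:4]1[N:2]=[N:9][C@H:6](C)[C@H:5]1C`: which bonds change, how long the new bonds are at the transition state, what that transition state looks like and how high the barrier stands.

The forecaster thought that the two ends of the diazo unit would differ. It reasoned that C6 would be the nucleophilic end and that N2 would be the less reactive end. The step drawn here, read from left to right, is a 1,3-dipolar cycloaddition of a diazo compound to an alkene. Partner A is `C[CH:6]=[N+:9]=[N-:2]`, which bears N2, C6 and N9, and partner B is `C/[CH:5]=[CH:4]/C(OC)OC`, which bears C4 and C5. The drawing shows a methyl group on C6, a methyl group on C5 and a dimethoxymethyl group on C4. C6-C5 and N2-C4 form, and a five-membered ring closes through C4, N2, N9, C6 and C5. C5-C4 drops to a single bond. C6-N9 drops to a single bond as well.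

The forecaster argued that the dimethoxymethyl group would withdraw weakly by induction. It reasoned that this should make C5 the more electrophilic site for the diazo carbon. One would therefore expect the bond from C6 to C5 to be well advanced at the transition state, and the bond from N2 to C4 should still be long. The forecaster judged that the alkene carried no strong activating group. It expected an electronic gap of moderate size between the partners. It also expected the methyl groups on C6 and C5 to raise the barrier somewhat. The forecaster pictured a ring only partly closed and an alkene still largely intact. It concluded that the transition state would be central.

The calculation takes up these questions in turn, and the saddle point comes first. It has a single imaginary frequency of 445i cm-1, and along the path the bonds change in one stage. Within that mode, of the stretching of the two forming bonds in the imaginary mode, C6-C5 makes up 66%. The optimised structure has C6-C5 at 2.22 Å at the transition state. The forecast of 2.20 Å for C6-C5 is 0.02 Å shorter than the calculated value and counts as a hit. On the nitrogen side the saddle point has N2-C4 at 2.32 Å. The forecast of 2.60 Å for N2-C4 is 0.28 Å longer than the calculated value. For scale, the path ends with C6-C5 at 1.55 Å at the product end of the path and N2-C4 at 1.49 Å.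

How far have the bonds come? By bond order is meant the Wiberg bond order in the IAO basis, by charge the IAO charge, at B3LYP-D3(BJ)/def2-SVP. The two new bonds carry a bond order of 0.35 for C6-C5 at the transition state and a bond order of 0.27 for N2-C4. The bonds of the old framework carry a bond order of 1.28 for C6-N9, a bond order of 1.56 for C5-C4 and a bond order of 2.28 for N9-N2. Measured as progress, C6-C5 has covered 36% of the way to its product bond order, and N2-C4 has covered 28% of the way to its product bond order. On average the two forming bonds stand at 32% of their change in bond order. The blind forecast that the transition state would be central does not hold: the transition state is early.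

The frontier orbitals and the flow of charge come next. Partner A has the HOMO of partner A at -5.7 eV at B3LYP-D3(BJ)/def2-SVP and the LUMO of partner A at -1.2 eV at B3LYP-D3(BJ)/def2-SVP. Partner B has the HOMO of partner B at -6.9 eV at B3LYP-D3(BJ)/def2-SVP and the LUMO of partner B at 0.3 eV at B3LYP-D3(BJ)/def2-SVP. Between the two, the gap from the HOMO of partner B to the LUMO of partner A at B3LYP-D3(BJ)/def2-SVP, 5.7 eV, is smaller than the gap from the HOMO of partner A to the LUMO of partner B at B3LYP-D3(BJ)/def2-SVP, 6.0 eV. Charge passes between the molecules as well: partner A has given up 0.10 e of charge at the transition state, and partner B has taken up 0.10 e of charge at the transition state.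

The energies remain. Unless something else is named, barriers are counted from the complex of the two partners and given in free energy (low modes after Grimme, 1 M), in the gas phase, at ωB97M-V/def2-TZVP//B3LYP-D3(BJ)/def2-SVP. The cost of reaching the saddle point splits into distortion and interaction: the 17.5 kcal/mol of electronic energy to distort partner A, the 8.8 kcal/mol of electronic energy to distort partner B and the electronic interaction energy of -17.5 kcal/mol between them add up to the barrier of 8.8 kcal/mol in electronic energy above the separated molecules at B3LYP-D3(BJ)/def2-SVP in the gas phase. The whole step comes to a -29.4 kcal/mol reaction energy in free energy (low modes after Grimme, 1 M) between the minima at the two ends of the path at ωB97M-V/def2-TZVP//B3LYP-D3(BJ)/def2-SVP in the gas phase. For the climb itself the calculation arrives at a barrier of 20.1 kcal/mol in free energy (low modes after Grimme, 1 M) above the complex of the two partners at ωB97M-V/def2-TZVP//B3LYP-D3(BJ)/def2-SVP in the gas phase. The blind forecast of 24.0 kcal/mol for the barrier in free energy (low modes after Grimme, 1 M) above the complex of the two partners at ωB97M-V/def2-TZVP//B3LYP-D3(BJ)/def2-SVP in the gas phase lies 3.9 kcal/mol over the calculated value.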